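`C[C@H:8]1[CH:3]=[C:1](C2CCC2)[CH2:5][S:6]1(=O)=O>>C/[CH:8]=[CH:3]/[C:1](C1CCC1)=[CH2:5].O=[S:6]=O`

`COC(=O)O[C:1]1=[CH:3][C@H:8](C)[S:6](=O)(=O)[CH2:5]1>>COC(=O)O[C:1](/[CH:3]=[CH:8]/C)=[CH2:5].O=[S:6]=O`

As drawn, from left to right, either reaction is a cheletropic loss of sulfur dioxide from a 3-sulfolene to a diene.

Same in both: a five-membered ring of S6, C8, C3, C1 and C5, with two oxygens on S6, a methyl group on the stereocentre C8, a double bond between C3 and C1, and a methylene carbon at C5. Note to self: the two drawings start the ring at different atoms, but the labels mark the same positions. C8-S6 breaks and C5-S6 breaks, and no new connection between atoms is drawn. In the carbon chain left behind, C8-C3 rises to a double bond, C1-C5 rises to a double bond, and C3-C1 drops to a single bond. The products are sulfur dioxide, holding S6 and its two oxygens, and an open-chain diene running C5, C1, C3, C8, with a terminal methylene at C5 and a trans double bond at the methyl end.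

One thing differs: the group on C1. The cyclobutyl member has a four-membered carbon ring there, attached through a ring carbon. The methoxycarbonyloxy member has its group attached through oxygen. C1 holds neither breaking bond, but it is directly bonded to C5, one end of C5-S6, and it stands in both C3-C1 and C1-C5. The group stays on C1 in the diene.

Each structure is the one optimised in the gas phase, with the solvent model added by a single-point calculation; a barrier means, for both members, the height above the reactant at its lowest located minimum; gaps of 1.0 kcal/mol or less are left uncalled; the kind of energy and the level stay the same throughout: electronic energy, at B3LYP-D3(BJ)/def2-SVP.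

In the gas phase, the cyclobutyl member has a barrier of 19.7 kcal/mol and the methoxycarbonyloxy member one of 19.2 kcal/mol; at 0.5 kcal/mol apart the two are too close to call.

The cyclobutyl member's barrier stands at 20.0 kcal/mol and the methoxycarbonyloxy member's at 18.8 kcal/mol in a conductor-like polarizable continuum model of toluene: the methoxycarbonyloxy member has the lower barrier, by 1.2 kcal/mol.

Going from the gas phase to the conductor-like model of toluene, the barrier of the cyclobutyl member moves by +0.3 kcal/mol, that of the methoxycarbonyloxy member by -0.4 kcal/mol; the gap, the methoxycarbonyloxy member's barrier less the cyclobutyl member's, goes from -0.5 kcal/mol to -1.2 kcal/mol: a move of 0.7 kcal/mol.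

Across 397 counted pairs of 293 reactions in this class, a gap moves by 0.4 kcal/mol in the median where a barrier moves by 0.6 kcal/mol (sizes alone), and by 0.8 kcal/mol or less in eight pairs of ten; where the gap is called in the gas phase, in 225 pairs, the order holds in the conductor-like model of toluene in 197, turns in none and is too close to call in 28; the count takes in this pair too.

Where a further pair of the class comes in, the gap in the gas phase stands for the gap in the conductor-like model of toluene, give or take 0.8 kcal/mol in eight cases of ten; a barrier by itself moves by 0.6 kcal/mol in the median, more than a gap (0.4 kcal/mol) but less than twice as far; none of these numbers says how accurate the continuum model is.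

For this pair the gap's move is 0.7 kcal/mol: within the 0.8 kcal/mol that covers eight cases of ten; and an order that cannot be called in the gas phase is called in the conductor-like model of toluene: the lower barrier is the methoxycarbonyloxy member's.

How often such an estimate holds was counted on some computed cases of the class; for further cases it may hold less often.

Outside that comparison, on the same geometries, the more reliable ωB97M-V/def2-TZVP gives gas-phase barriers of 34.5 kcal/mol for the cyclobutyl member and 31.9 kcal/mol for the methoxycarbonyloxy member. By those values the methoxycarbonyloxy member has the lower barrier.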